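`C=C[C:3](C(=O)OC)=[N+:7]=[N-:1].CCOC[C:9]#[CH:2]`

The ring in which the bonds change at the saddle point holds five atoms, C3, N7, N1, C9 and C2, and they belong to this reaction: `C=C[C:3](C(=O)OC)=[N+:7]=[N-:1].CCOC[C:9]#[CH:2]>>C=C[C@@:3]1(C(=O)OC)[N:7]=[N:1][C:9](COCC)=[CH:2]1`. As drawn, from left to right, this step is a 1,3-dipolar cycloaddition of a diazo compound to an alkyne. C3 carries the ester group, the vinyl group and the chain of N7 and N1; C9 carries the ethoxymethyl group, and C2 is the alkyne carbon that bears hydrogen. Two bonds form, C3-C2 and N1-C9. C3-N7 drops to a single bond, and the triple bond C2-C9 becomes the double bond of the product ring. C3 ends as a ring atom bonded to N7 and C2, with its ester and vinyl groups still in place. The saddle point is s-trans: the oxygen of the carbonyl group on C3 lies on the side of its bond to C3 away from the double bond C3-N7.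

This saddle point and the minima on both sides were optimised at B3LYP-D3(BJ)/def2-SVP in the gas phase. Every other level in this discussion is a single point on those geometries. Two questions are open. Which way, and by how much, does the barrier differ from the geometries' own level to each of the others? And how high is it at each level? Unless something else is named, an energy here is an electronic energy at B3LYP-D3(BJ)/def2-SVP in the gas phase and a barrier is counted from the separated molecules.

Two of the other levels keep the functional of the geometries' own level and change the basis set. Taking these in turn, going from B3LYP-D3(BJ)/def2-SVP to B3LYP-D3(BJ)/6-31G(d)//B3LYP-D3(BJ)/def2-SVP, in electronic energy in the gas phase, lowers the barrier, counted from the separated molecules, by 1.9 kcal/mol. Next in this series, going from B3LYP-D3(BJ)/def2-SVP to B3LYP-D3(BJ)/def2-TZVP//B3LYP-D3(BJ)/def2-SVP, in electronic energy in the gas phase, raises the barrier, counted from the separated molecules, by 3.0 kcal/mol. Two levels remain, each with a functional and a basis set of its own. Of these, going from B3LYP-D3(BJ)/def2-SVP to M06-2X/6-31G(d)//B3LYP-D3(BJ)/def2-SVP, in electronic energy in the gas phase, raises the barrier, counted from the separated molecules, by 2.4 kcal/mol. For the remaining level, going from B3LYP-D3(BJ)/def2-SVP to ωB97X-D/6-311+G(d,p)//B3LYP-D3(BJ)/def2-SVP, in electronic energy in the gas phase, raises the barrier, counted from the separated molecules, by 4.7 kcal/mol.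

Written out for this one saddle point, the barrier in electronic energy above the separated molecules in the gas phase, always with the saddle point and the minima on both sides as optimised at B3LYP-D3(BJ)/def2-SVP, comes to 15.4 kcal/mol at B3LYP-D3(BJ)/def2-SVP, 13.5 kcal/mol at B3LYP-D3(BJ)/6-31G(d), 18.4 kcal/mol at B3LYP-D3(BJ)/def2-TZVP, 17.8 kcal/mol at M06-2X/6-31G(d) and 20.1 kcal/mol at ωB97X-D/6-311+G(d,p).

Now the reaction energies, from the separate molecules `C=CC(=[N+]=[N-])C(=O)OC` and `C#CCOCC` to the ring `C=C[C@]1(C(=O)OC)C=C(COCC)N=N1`. For this step the calculation finds a -39.8 kcal/mol reaction energy in electronic energy between the separate, relaxed molecules of the two sides at B3LYP-D3(BJ)/def2-SVP in the gas phase. With the two other basis sets, the figures are a -43.2 kcal/mol reaction energy in electronic energy between the separate, relaxed molecules of the two sides at B3LYP-D3(BJ)/6-31G(d)//B3LYP-D3(BJ)/def2-SVP in the gas phase and a -34.1 kcal/mol reaction energy in electronic energy between the separate, relaxed molecules of the two sides at B3LYP-D3(BJ)/def2-TZVP//B3LYP-D3(BJ)/def2-SVP in the gas phase. The two remaining levels yield a -45.2 kcal/mol reaction energy in electronic energy between the separate, relaxed molecules of the two sides at M06-2X/6-31G(d)//B3LYP-D3(BJ)/def2-SVP in the gas phase and a -43.0 kcal/mol reaction energy in electronic energy between the separate, relaxed molecules of the two sides at ωB97X-D/6-311+G(d,p)//B3LYP-D3(BJ)/def2-SVP in the gas phase.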